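Notes to self, cycloaddition of `[CH:3]#[N+:4][O-:7]` with `CC[C:9]#[C:5]C(=O)OC`, written for rebuilding the path from the drawings later.

The ring in which the bonds change has five atoms: C3, N4 and O7 from the small partner, C9 and C5 from the alkyne. With labels the partners are `[CH:3]#[N+:4][O-:7]` and `CC[C:9]#[C:5]C(=O)OC`, and the ring compound that comes out is `CC[c:9]1[cH:3][n:4][o:7][c:5]1C(=O)OC`. In the small partner C3 carries a hydrogen and is drawn with a triple bond to N4; N4 has the formal positive charge and O7 the formal negative one. In the alkyne C9 carries the ethyl group and C5 carries the methyl ester group.

Reading the product against the reactants, two bonds form. C3-C9 forms between the carbon end of the three-atom unit and the ethyl-bearing alkyne carbon. O7-C5 forms between the oxygen end and the ester-bearing carbon. Inside the ring the multiple bonds give way: the drawn triple bonds C3-N4 and C9-C5 are no longer triple in the product. The ethyl and ester groups are carried along as they are.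

Questions to keep in view while walking the path. Where along the bond changes does the energy top out? How high is that top? Do the two new bonds change together or one after the other? How does the path end?

Conventions, stated once: barriers are counted from the complex of the two partners; unless something else is named they are given in electronic energy, in the gas phase, at B3LYP-D3(BJ)/def2-SVP. Also, the bond orders are of Wiberg's kind, in the IAO basis.

Start at the top of the profile and look at the two gaps that have to close, carbon to carbon and oxygen to carbon. In the calculation, at 21% of the stretch of the path in which the bonds change the electronic energy at B3LYP-D3(BJ)/def2-SVP in the gas phase is 20.0 kcal/mol above the complex of the two partners, with C3-C9 at 2.14 Å (bond order 0.30), O7-C5 at 2.47 Å (0.16). This point is the saddle point: the transition state comes at 21% of the stretch of the path in which the bonds change. The climb itself comes out as a barrier of 20.0 kcal/mol in electronic energy above the complex of the two partners at B3LYP-D3(BJ)/def2-SVP in the gas phase. On the same geometry, the second method gives a barrier of 22.4 kcal/mol in electronic energy above the complex of the two partners at ωB97M-V/def2-TZVP//B3LYP-D3(BJ)/def2-SVP in the gas phase.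

Next thing to watch is the sequence of the two new bonds. As for that sequence, along the path C3-C9 changes before O7-C5. The markers I want to remember are these: C3-C9 reaches half of its change at 38% of the stretch of the path in which the bonds change, and O7-C5 reaches half of its change at 59% of that stretch.

Is there any stop on the way, some intermediate with only one of the two bonds made? The computed profile says that the path runs in one stage.

Then go to the product end and look at the same two distances again, now as ring bonds of the five-membered heterocycle. There, at 100% of the stretch of the path in which the bonds change the electronic energy at B3LYP-D3(BJ)/def2-SVP in the gas phase is 50.4 kcal/mol below the complex of the two partners, with C3-C9 at 1.45 Å (bond order 1.19), O7-C5 at 1.43 Å (1.06).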